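The forecaster thought at once of a ring-forming addition in which a three-atom unit closes onto a double bond. The structures as drawn say this much: `Cl[C:7]#[N+:1][O-:4].C[C:2](C)=[CH2:9]>>C[C:2]1(C)[O:4][N:1]=[C:7](Cl)[CH2:9]1`. In the reactant `[O-:4][N+:1]#[C:7]Cl`, the chlorine sits on C7, N1 stands in the middle with a formal positive charge, and O4 carries the formal negative charge. In `[CH2:9]=[C:2](C)C`, C2 bears two methyl groups and C9 is a methylene end. The product `CC1(C)CC(Cl)=NO1` is a ring of five atoms.

The forecaster reasoned that the two ends of the alkene differ in substitution and that the two new bonds should therefore not be equally developed at the saddle point. It reasoned that the carbon end of the three-atom unit would be the more reactive end and would seek the unsubstituted, more nucleophilic-looking carbon of the alkene. The oxygen end was mistaken for the softer end, though it is the harder one, and was thought to be the less reactive terminus, which would close onto the carbon that bears the two methyl groups. The forecaster argued that this carbon would be harder to approach and could carry some partial positive character with the help of its methyl groups. On both counts the forecaster expected the carbon-carbon contact to be the shorter of the two at the transition state and the carbon-oxygen contact to be the longer.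

For the barrier, the forecaster assumed that additions of this kind to simple alkenes would cost a moderate amount. It thought that the chlorine would pull electron density away and should bring the barrier down slightly. The forecaster judged that the methyl groups would make the alkene a better donor, but that they would also get in the way where the carbon-oxygen bond forms. The forecaster inferred that the reaction would release much energy, since two sigma bonds would replace pi bonds. It concluded that the transition state should look like the reactants, with both new contacts still long and the alkene carbons only slightly pyramidalised.

Now the calculation. For naming, partner A is `[O-:4][N+:1]#[C:7]Cl`, which bears N1, O4 and C7, and partner B is `[CH2:9]=[C:2](C)C`, which bears C2 and C9. On the course of the reaction, the path has a single stage, and at the saddle point the reacting atoms form a ring of five atoms. The geometry comes before the energies. The optimised saddle point has a C7-C9 distance of 2.29 Å at the transition state. On this carbon-carbon contact, the forecast of 2.20 Å for C7-C9 was 0.09 Å too short, which counts as a hit. The other new contact joins the oxygen to the carbon with the methyl groups, and the same structure has an O4-C2 distance of 2.55 Å. The forecast of 2.50 Å for O4-C2 was 0.05 Å too short, which counts as a hit. For reference, the finished ring shows a C7-C9 distance of 1.50 Å at the product end of the path and an O4-C2 distance of 1.48 Å.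

The height of the saddle point is the next question, and it needs a convention: energies are given in electronic energy at ωB97M-V/def2-TZVP//B3LYP-D3(BJ)/def2-SVP in the gas phase, unless something else is named, and a barrier is counted from the separated molecules. The calculation finds a barrier of 8.6 kcal/mol in electronic energy above the separated molecules at ωB97M-V/def2-TZVP//B3LYP-D3(BJ)/def2-SVP in the gas phase. As to that height, the blind forecast of 12.0 kcal/mol for the barrier in electronic energy above the separated molecules at ωB97M-V/def2-TZVP//B3LYP-D3(BJ)/def2-SVP in the gas phase was 3.4 kcal/mol too high. The whole addition has a reaction energy in electronic energy between the separate, relaxed molecules of the two sides at ωB97M-V/def2-TZVP//B3LYP-D3(BJ)/def2-SVP in the gas phase that comes to -63.7 kcal/mol.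

What remains is how far along the saddle point lies, and the bond orders speak to that. A word on terms: by bond order is meant the Wiberg bond order in the IAO basis, by charge the IAO charge, at B3LYP-D3(BJ)/def2-SVP. For the two new bonds, C7-C9 stands at 23% of its change in bond order at the transition state, and O4-C2 stands at 16% of its change in bond order. In the mean, the two forming bonds have made 20% of their change in bond order on average. The bonds that were already there are found as C7-N1 with a bond order of 2.08, C9-C2 with a bond order of 1.68 and O4-N1 with a bond order of 1.41. Regarding the position of the saddle point along the path, the blind forecast that the transition state would be early holds: this is an early transition state.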